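How far along its path does the saddle point of this step lie, and does that go with other steps of its kind?

Let us stand at the reactant end of the path, where every bond is still as drawn in the two partners. The whole step as drawn is `[cH:1]1[cH:3][n:10][n:6][cH:4][n:2]1.C[C:8](CO)=[CH2:5]>>C[C@@:8]1(CO)[C@H:3]2[CH:1]=[N:2][C@H:4]([N:6]=[N:10]2)[CH2:5]1`. As drawn, from left to right, this step is a Diels-Alder reaction of an azine with an alkene.

The azine is `[cH:1]1[cH:3][n:10][n:6][cH:4][n:2]1`, a six-membered ring of three carbons and three nitrogens. Walk round it by the labels: C1, C3, N10, N6, C4, N2, and back to C1. Each of the three ring carbons carries one hydrogen and no other group. N10 and N6 are neighbours, C3 sits between C1 and N10, and C4 sits between N6 and N2. The alkene is `[CH2:5]=[C:8](C)CO`. Its double bond joins C5 and C8. C5 is a methylene end with two hydrogens, and C8 carries a methyl group and a hydroxymethyl group, so the two alkene carbons differ as drawn.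

Now follow the atoms to the product, `C[C@:8]1(CO)[CH2:5][C@@H:4]2[N:2]=[CH:1][C@H:3]1[N:10]=[N:6]2`. It holds every atom of both partners. Two bonds form, C3-C8 and C4-C5, so the substituted alkene carbon C8 ends up on C3 and the methylene end C5 ends up on C4. In the azine, C3 and C4 are separated by two atoms on each route round the ring: C1 and N2 on one side, N10 and N6 on the other.

The bonds around these atoms change their order. C3-N10 drops to a single bond, N6-C4 drops to a single bond, and C1-C3 and C4-N2 each drop to a single bond. C8-C5 drops to a single bond as well. N10-N6 rises to a double bond, and C1-N2 rises to a double bond.

The product is a cage. C3 and C4 are now bridgehead carbons, each with its one hydrogen, joined by three bridges of two atoms each: C1 and N2, N10 and N6, C8 and C5. Any two of these bridges close a six-membered ring. C8, with its methyl and hydroxymethyl groups, stands next to the bridgehead C3, and C5 is a ring methylene next to the bridgehead C4.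

How far a bond has come means the share that it has made of its change in Wiberg bond order between the path's two ends; energies are electronic, at B3LYP-D3(BJ)/def2-SVP, in the gas phase, counted from the complex of the two partners. This step's barrier is 24.4 kcal/mol and its reaction energy -4.7 kcal/mol. The saddle point has C3-C8 at 2.23 Å (bond order 0.34) and C4-C5 at 2.05 Å (bond order 0.46). At the saddle point the two forming bonds have come 43% of their way on the mean; its class, 210 steps computed alike, has a median of 42%, with eight of ten from 39% to 44%: this step lies at the upper edge of that span, within a point of its end. Halved at the median of their reaction energies, -7.0 kcal/mol, these steps show a median of 41% at the saddle points of the more downhill half and of 43% in the other half: in this class the bonds have come less far at the saddle points of the more downhill steps; this step is of the less downhill half. Three classes computed alike, in the order of their median reaction energies, each with that median and with the median of how far the bonds have come at its saddle points: a Diels-Alder reaction, 3,848 steps: -34.9 kcal/mol, 35%; a ring closure of an alpha-diazoimine to a 1,2,3-triazole, 54 steps: -22.4 kcal/mol, 20%; this step's class, 210 steps: -7.0 kcal/mol, 42%. In this step's class the bonds have come within 3 points of the class's median in eight of ten or more of the steps: so much to allow for on a next step of the class; less far the more downhill that next step is. For steps of this kind the more reliable ωB97M-V/def2-TZVP puts the reaction energy about 6 kcal/mol lower than B3LYP-D3(BJ)/def2-SVP does, which would make it about -11 kcal/mol for this step. At ωB97M-V/def2-TZVP the median reaction energy for this step's class would be about -13 kcal/mol in place of -7.0 kcal/mol.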